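`C[C:2]([CH3:8])=[C:9](C)[C:7](c1ccccc1)=[O:4]>>C[C:2](=[CH2:8])/[C:9](C)=[C:7](/c1ccccc1)[OH:4]`

`C[C:2]([CH3:8])=[C:9](C)[C:7](c1ccc(C#N)cc1)=[O:4]>>C[C:2](=[CH2:8])/[C:9](C)=[C:7](/c1ccc(C#N)cc1)[OH:4]`

The pair shown is made of two reactions of a single class: each time, from left to right as drawn, a [1,5] sigmatropic shift of hydrogen from a methyl group, cis to the carbonyl group, to the oxygen of an enone or enal, giving a dienol.

Both reactions involve the same named atoms, C8, C2, C9, C7 and O4, joined in that sequence, and the same hydrogen, H8, which stands on C8 in each left-hand structure. The left-hand side of the phenyl member is an enone. Its carbonyl carbon C7 is double-bonded to O4 and joined by a single bond to C9, and C9 is double-bonded to C2. C8 is a methyl group on C2, which carries a second methyl group, and C9 carries a third. The left-hand side of the 4-cyanophenyl member is the same enone with another ring on C7. The right-hand side of each member is a dienol, with a hydroxyl group on C7 and a methylene end at C8.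

In both members the right-hand side has the H8-O4 bond, which the left-hand side lacks, and the H8-C8 bond is gone. C8-C2 rises to a double bond, and so does C9-C7. C2-C9 drops to a single bond, and so does C7-O4.

The one group changed from one member to the other is the ring on C7: a phenyl group in the phenyl member, a 4-cyanophenyl group in the 4-cyanophenyl member. On both sides of each reaction this ring is bonded directly to C7, an atom whose bonds change. The cyano group stands on the ring carbon para to the carbon bonded to C7, so the ring separates it from the atoms whose bonds change.

Structures are not part of the comparison: reactants and products are the gas-phase ones in both media; a difference of 1.0 kcal/mol or less is too close to call; above that, the lower reaction energy is the more negative or less positive one; only the medium changes; the reaction energies stay electronic and at B3LYP-D3(BJ)/def2-SVP; right-hand side less left-hand side, taken between the reactant and the product, each at its lowest located minimum: that is either member's reaction energy. In the gas phase the phenyl member shows a reaction energy of 11.3 kcal/mol, the 4-cyanophenyl member one of 10.5 kcal/mol: a difference of 0.8 kcal/mol, too close to call. The phenyl member has a reaction energy of 12.4 kcal/mol in a conductor-like polarizable continuum model of acetonitrile, the 4-cyanophenyl member one of 11.2 kcal/mol: the 4-cyanophenyl member is lower in reaction energy by 1.2 kcal/mol. Run the 4-cyanophenyl member's reaction forwards and the phenyl member's backwards, on paper: the energy of that exchange is the 4-cyanophenyl member's reaction energy less the phenyl member's. As the medium changes, the phenyl member's reaction energy shifts by +1.1 kcal/mol, the 4-cyanophenyl member's by +0.7 kcal/mol; the difference reads -0.8 kcal/mol in the gas phase and -1.2 kcal/mol in the conductor-like model of acetonitrile and so changes by 0.4 kcal/mol. For this class the count runs over 148 pairs, which draw on 120 reactions: a reaction energy shifts by 1.1 kcal/mol in the median, a difference by 0.3 kcal/mol (sizes only); eight in ten differences change by 0.7 kcal/mol at most; a lower member is named in the gas phase in 89 pairs; in the conductor-like model of acetonitrile that member stays lower in 85, gives way in none, and the call is too close in 4; this pair was itself counted for the class. Looking ahead to the next pair of this class, the difference in the gas phase serves as the estimate in the conductor-like model of acetonitrile, to within 0.7 kcal/mol eight times out of ten; in 85 of the 89 ranked pairs the lower member stays the same; one reaction energy alone shifts by 1.1 kcal/mol in the median, at least double the 0.3 kcal/mol of a difference; the 0.7 kcal/mol reflects how the differences scatter, not how accurate the continuum model is. The rule, applied to this pair, misses by 0.4 kcal/mol, within the 0.7 kcal/mol allowed; the call is too close in the gas phase; in the conductor-like model of acetonitrile the lower reaction energy belongs to the 4-cyanophenyl member.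

How often such an estimate holds was counted on some computed cases of the class; for further cases it may hold less often.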